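What barrier does the step `C[C:2]#[N:4].[H]/N=[C:8](/N)[C:9](=O)O>>[H]/N=[C:8](N)\[C:2](C)=[N:4]/[C:9](=O)O` have, and what does its transition state look like? The forecaster could see the structures, the bonds that change, the level, the medium and what was asked; of the calculation it could see no number. Partner A is `[H]/N=[C:8](/N)[C:9](=O)O`, which bears C8 and C9, and partner B is `C[C:2]#[N:4]`, which bears C2 and N4. In the drawing, the cyano carbon C2 ends up bonded to C8, and the cyano nitrogen N4 ends up bonded to the carboxyl carbon C9. So C2-C8 forms, N4-C9 forms and C9-C8 breaks, while the methyl group on C2 and the two nitrogen groups on C8 stay where they are. The triple bond C2-N4 is drawn as a double bond in the product. The reacting atoms C2, N4, C9 and C8 form a ring of four atoms at the transition state.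

The forecaster reasoned that severing the bond between two carbons while building two bonds on an inert cyano group would be costly. It thought that the ring would give poor overlap. The forecaster expected the nitrogen groups on C8 to push some density toward C2. The forecaster expected the carboxyl group to make C9 electrophilic enough to accept the lone pair of N4. These effects were expected to shave only a little off the cost. The forecaster guessed a figure for the barrier from this reasoning. The forecaster judged that the bonds gained and the bonds lost should roughly balance. The forecaster concluded that the transition state should therefore be central. It guessed a length for the forming C2-C8 and a length for the stretched C9-C8.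

For the calculation, what follows is electronic energy at ωB97M-V/def2-TZVP on geometries from B3LYP-D3(BJ)/def2-SVP in the gas phase wherever nothing else is named, with each barrier counted from the separated molecules. The path runs in one stage, and the saddle point has a single imaginary frequency of 1025i cm-1. The cost of reaching that saddle point can be divided between the two partners. The 55.2 kcal/mol of electronic energy to distort partner A, the 11.5 kcal/mol of electronic energy to distort partner B and the electronic interaction energy of 17.6 kcal/mol between them add up to the barrier of 84.3 kcal/mol in electronic energy above the separated molecules at B3LYP-D3(BJ)/def2-SVP in the gas phase. Of the two partners, the electronic distortion energy of partner B at B3LYP-D3(BJ)/def2-SVP in the gas phase, 11.5 kcal/mol, is smaller than that of partner A, 55.2 kcal/mol. Across the frontier orbitals stand a gap of 7.5 eV from the HOMO of partner A to the LUMO of partner B at B3LYP-D3(BJ)/def2-SVP and a gap of 7.7 eV from the HOMO of partner B to the LUMO of partner A at B3LYP-D3(BJ)/def2-SVP. The barrier that the question asks about comes out as a barrier of 88.1 kcal/mol in electronic energy above the separated molecules at ωB97M-V/def2-TZVP//B3LYP-D3(BJ)/def2-SVP in the gas phase. The blind forecast of 60.0 kcal/mol for the barrier in electronic energy above the separated molecules at ωB97M-V/def2-TZVP//B3LYP-D3(BJ)/def2-SVP in the gas phase lies 28.1 kcal/mol under the calculated value.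

The geometry of the saddle point comes next. For the forming carbon-carbon bond, the optimised structure has C2-C8 at 2.03 Å at the transition state, against C2-C8 at 1.52 Å at the product end of the path. The blind forecast of 1.90 Å for C2-C8 at the transition state is 0.13 Å shorter than the calculated value and counts as a hit. In partner A the bond that breaks starts from C9-C8 at 1.52 Å at the reactant end of the path and reaches C9-C8 at 1.90 Å at the transition state. The forecast of 2.05 Å for C9-C8 is 0.15 Å longer than the calculated value and counts as a hit. For the carbon-nitrogen bond that forms, the saddle point has N4-C9 at 1.65 Å, against N4-C9 at 1.40 Å at the product end of the path.

How far have the bonds come? For this question, by bond order is meant the Wiberg bond order in the IAO basis, by charge the IAO charge, at B3LYP-D3(BJ)/def2-SVP. The saddle point has C2-C8 with a bond order of 0.31 at the transition state, N4-C9 with a bond order of 0.61 and C9-C8 with a bond order of 0.44. Beside them stands C2-N4 with a bond order of 2.18. The bond order of N4-C9 at the transition state, 0.61, is larger than that of C2-C8, 0.31. On the charges, partner B has given up 0.13 e of charge at the transition state, and partner A has taken up 0.13 e of charge at the transition state. The cyano carbon shows a charge of 0.15 e on C2 at the reactant end of the path and then a charge of 0.27 e on C2 at the transition state. Bond by bond, C2-C8 stands at 32% of its change in bond order, N4-C9 stands at 56% of its change in bond order and C9-C8 stands at 52% of its change in bond order. At the transition state, N4-C9 is further along than C2-C8, and C9-C8 is further along than C2-C8 at the transition state. The three forming and breaking bonds have made 47% of their change in bond order on average at the transition state. On the position of the saddle point along the path, the blind forecast that the transition state would be central holds: the saddle point is central.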